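Here is today's step, structures and nothing else: `COC(=O)[N-:1][N+:2](C)=[CH2:9].Fc1cccc([C:5]#[CH:4])c1>>COC(=O)[N:1]1[N:2](C)[CH2:9][CH:4]=[C:5]1c1cccc(F)c1`.

On seeing these structures the forecaster thought that C9 would be the electrophilic end of the dipole and that N1 would be its anionic end. The step drawn here, read from left to right, is a 1,3-dipolar cycloaddition of an azomethine imine to an alkyne. Partner A is `[CH2:9]=[N+:2](C)[N-:1]C(=O)OC`, which bears N1, N2 and C9, and partner B is `[CH:4]#[C:5]c1cccc(F)c1`, which bears C4 and C5.

Read partner A along its chain with me. N1 carries a formal negative charge and the ester group, N2 carries a formal positive charge and a methyl group, and a double bond joins N2 to C9. In partner B, C4 is the terminal alkyne carbon and C5 carries the fluorophenyl ring. What must happen? Two bonds form, C9-C4 and N1-C5. C9-N2 drops to a single bond, and the triple bond C4-C5 becomes a double bond. The product as drawn has a five-membered ring.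

Now put yourself in the forecaster's seat. Which of the two new bonds should be further along at the saddle point? The forecaster reasoned that C9-C4 would be more advanced because it would join the open terminal carbon to the least delocalised end of the dipole. The forecaster expected N1-C5 to trail because the lone pair on N1 would be spread into the ester group and the aryl ring would hinder approach to C5. The forecaster guessed a length for each of the two distances.

And how high should the climb be? The forecaster thought that the dipole would be reactive and that the alkyne would be a reasonable partner. The forecaster argued that the ester group would temper the nucleophilicity of N1 and that a terminal alkyne would have little polarisation. From that balance the forecaster guessed a figure for the barrier above the complex. What should the transition state look like? The forecaster concluded that the bonds would still be well separated and that the transition state would be central.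

Now for the calculation, and you need its ground rules: unless something else is named, an energy here is an electronic energy at ωB97M-V/def2-TZVP on geometries from B3LYP-D3(BJ)/def2-SVP in the gas phase and a barrier is counted from the complex of the two partners. Take the two ends of the path: the step carries a -57.9 kcal/mol reaction energy in electronic energy between the minima at the two ends of the path at ωB97M-V/def2-TZVP//B3LYP-D3(BJ)/def2-SVP in the gas phase. How high is the climb between them? The computed answer is a 13.5 kcal/mol barrier in electronic energy above the complex of the two partners at ωB97M-V/def2-TZVP//B3LYP-D3(BJ)/def2-SVP in the gas phase. The blind forecast of 16.0 kcal/mol for the barrier in electronic energy above the complex of the two partners at ωB97M-V/def2-TZVP//B3LYP-D3(BJ)/def2-SVP in the gas phase was 2.5 kcal/mol too high.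

Does anything stop along the way? The path runs in one stage.

What about the carbon-carbon contact at the saddle point? The optimised structure has C9-C4 measuring 2.15 Å at the transition state. The forecast of 2.22 Å for C9-C4 was 0.07 Å too long, which counts as a hit.

Turn to the nitrogen-carbon contact. There the same structure has N1-C5 measuring 2.53 Å. The forecast of 2.50 Å for N1-C5 was 0.03 Å too short, which counts as a hit.

For scale, take C9-C4 measuring 1.51 Å at the product end of the path and N1-C5 measuring 1.42 Å.

You need one more convention here: charges are IAO charges and bond orders are Wiberg bond orders in the IAO basis, at B3LYP-D3(BJ)/def2-SVP. Which way has charge moved by the saddle point? Partner A has given up 0.03 e of charge at the transition state, and partner B has taken up 0.03 e of charge at the transition state.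

Look next at the bonds you saw drawn as double and triple. The saddle point shows a bond order of 1.40 for C9-N2 at the transition state and a bond order of 2.50 for C4-C5.

And the new bonds? How far have they come? The same structure shows a bond order of 0.34 for C9-C4 and a bond order of 0.16 for N1-C5. C9-C4 stands at 34% of its change in bond order, and N1-C5 stands at 15% of its change in bond order. Along the path C9-C4 changes before N1-C5. The calculation adds a synchronicity of 0.62 at the transition state. On average the two forming bonds stand at 24% of their change in bond order at the transition state. The blind forecast that the transition state would be central does not hold: the transition state is early.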